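Start with what sits around the reacting atoms in `C[N:9](/[N:8]=[NH+:3]\[CH2-:1])[C:5](N)=O`. C1 is a terminal methylene carbon that carries the formal negative charge, and its only heavy neighbour is N3, a protonated nitrogen with the formal positive charge. N3 is drawn with a double bond to N8, and N8 is singly bonded to N9. N9 is the busy atom: it holds a methyl group, it holds N8, and it holds C5, the carbonyl carbon of a urea-type unit. C5 in turn bears the carbonyl oxygen and a primary amino group.

Now the product, `C/[N:9]=[N:8]/[NH:3][CH2:1][C:5](N)=O`. The carbonyl carbon has moved. C1-C5 forms, C5-N9 breaks, and the carbamoyl group ends up on the former methylene carbon as a primary amide. In the drawing the formal charges are gone, N3 is a plain amine nitrogen with single bonds to C1 and N8, and N8-N9 rises to a double bond. Counting round the atoms involved, C1, N3, N8, N9 and C5, gives a ring of five atoms at the transition state, so the carbamoyl group travels from one end of a four-atom chain to the other.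

That leaves several things open. Where do C1 and C5 stand at a point near the start of the bond changes, and what is the energy there? Where on the path does the transition state lie? How far have the new bond and the old bond come at that point? And how high is the climb?

Two conventions are needed for what comes next. For the energies, barriers are counted from the minimum at the reactant end of the path; unless something else is named they are given in electronic energy, in the gas phase, at B3LYP-D3(BJ)/def2-SVP. For the bonding, the charges are IAO charges and the bond orders are of Wiberg's kind, in the IAO basis.

The thing to look at near the reactant end is the gap between the carbanion carbon and the carbonyl carbon, alongside the bond that still holds the carbonyl carbon to its nitrogen. The calculation gives a point there: 25% into the stretch of the path in which the bonds change, the electronic energy at B3LYP-D3(BJ)/def2-SVP in the gas phase stands at 4.8 kcal/mol above the minimum at the reactant end of the path; C1-C5 is 2.89 Å long (bond order 0.02), C5-N9 is 1.46 Å long (0.93).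

Next, keep watching the same two contacts and move on to the top of the profile. According to the calculation, the transition state comes at 58% of the stretch of the path in which the bonds change. At that spot, 58% into the stretch of the path in which the bonds change, the electronic energy at B3LYP-D3(BJ)/def2-SVP in the gas phase stands at 20.8 kcal/mol above the minimum at the reactant end of the path; C1-C5 is 2.21 Å long (bond order 0.30), C5-N9 is 1.61 Å long (0.73).

Do the two bonds change together or one after the other? By the calculated bond orders, at the transition state, C5-N9 and C1-C5 are about equally far along. As for the profile as a whole, the path has a single stage.

What remains is the height of the climb. For the path itself the calculation gives a barrier in electronic energy above the minimum at the reactant end of the path at B3LYP-D3(BJ)/def2-SVP in the gas phase that comes to 20.8 kcal/mol. On the same geometries, a second calculation gives a barrier in electronic energy above the minimum at the reactant end of the path at ωB97M-V/def2-TZVP//B3LYP-D3(BJ)/def2-SVP in the gas phase that comes to 21.3 kcal/mol.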